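Notes to self on this one. Reactant end of the path, every bond still as drawn, with the full step written out: `Cc1cccc[c:4]1[O:5][C:8](C)=[S:6]>>Cc1cccc[c:4]1[S:6][C:8](C)=[O:5]`. Read the left side atom by atom. A benzene ring carries a methyl group, and the ring carbon next to that methyl group is C4. C4 holds O5, O5 is joined to C8 by a single bond, and C8 carries a second methyl group and a double bond to S6. So O5 and S6 both sit on C8, and C4 is bonded to O5 alone.

The step drawn here, read from left to right, is a 1,3 shift of an aryl group from oxygen to sulfur in O-aryl thiono compounds.

Now the right side. C4 holds S6, S6 is joined to C8 by a single bond, and C8 has a double bond to O5. The left side has its oxygen between the ring and C8, the right side has its sulfur there. The methyl groups and the ring stay as they are on both sides. Four atoms carry the whole change: C4, O5, C8 and S6. Comparing the two sides gives the bookkeeping: C4-S6 forms and C4-O5 breaks. Inside the fragment on C8, O5-C8 rises to a double bond and C8-S6 drops to a single bond. C8 stays bonded to both O5 and S6 on both sides.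

Convention for the numbers: unless something else is named, barriers are counted from the minimum at the reactant end of the path and given in electronic energy, in the gas phase, at B3LYP-D3(BJ)/def2-SVP. Also, bond orders are Wiberg bond orders in the IAO basis. Along the path the bonds change in one stage.

Look at C4 and its distances to S6 and O5. At 2% of the stretch of the path in which the bonds change, the electronic energy at B3LYP-D3(BJ)/def2-SVP in the gas phase is 16.3 kcal/mol above the minimum at the reactant end of the path, with C4-S6 at 2.61 Å (bond order 0.06), C4-O5 at 1.47 Å (0.89).

Where does the transition state lie on the way of C4 from O5 to S6? 49% of the stretch of the path in which the bonds change lies before the transition state. How far have C4-S6 and C4-O5 changed at that saddle point? At the transition state the two forming and breaking bonds stand, on average, at 54% of their change in bond order; under 40% counts as early and over 60% as late, so it is central; the per cent of the stretch measures something else, the place on the way. How high is the saddle point that C4 has to cross on its way from O5 to S6? The calculation gives a barrier of 41.9 kcal/mol at B3LYP-D3(BJ)/def2-SVP in the gas phase, in electronic energy, above the minimum at the reactant end of the path. Beside it stands a barrier of 44.3 kcal/mol at ωB97M-V/def2-TZVP//B3LYP-D3(BJ)/def2-SVP in the gas phase, in electronic energy, above the minimum at the reactant end of the path.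

Back to the two distances from C4, to S6 and to O5. At 50% of the stretch of the path in which the bonds change, the electronic energy at B3LYP-D3(BJ)/def2-SVP in the gas phase is 41.9 kcal/mol above the minimum at the reactant end of the path, with C4-S6 at 2.32 Å (bond order 0.54), C4-O5 at 1.92 Å (0.39).

From the point at 50% of that stretch the energy has 52.4 kcal/mol yet to fall to the minimum at the product end of the path. Computed, the step as a whole has a reaction energy of -10.5 kcal/mol at B3LYP-D3(BJ)/def2-SVP in the gas phase, in electronic energy, between the minima at the two ends of the path.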